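`[N-:1]=[N+:8]=[O:4].C=CC[CH:2]=[CH2:7]`

Five atoms make up the ring in which the bonds change: N1, N8, O4, C7 and C2, in `[N-:1]=[N+:8]=[O:4].C=CC[CH:2]=[CH2:7]>>C=CC[C@@H:2]1[N:1]=[N:8][O:4][CH2:7]1`. Notes to self on the two partners. One is nitrous oxide, a chain of three atoms with N8 in the middle, N1 at one end and O4 at the other. It is drawn with double bonds N1-N8 and O4-N8, a formal minus charge on N1 and a formal plus charge on N8. The other partner is a chain of five carbons with a double bond at each end, and only one of those double bonds reacts, C7-C2. C7 is its bare methylene end. C2, right next to it, carries one hydrogen and an allyl group. Two bonds form, O4-C7 and N1-C2, while C7-C2 drops to a single bond and O4-N8 drops to a single bond. What is new in the product is the closed ring, free of formal charges: C7 now bears O4, and C2 now bears N1 and is a stereocentre. This reaction's class has a card (a summary in numbers, counted over reactions of one class), which rests on 33 reactions of our own computing; each is, as drawn, a 1,3-dipolar cycloaddition of nitrous oxide to an alkene; all of them pair nitrous oxide with N-allylmaleimide, or a monosubstituted or 1,1-disubstituted alkene; for each the path counted is the one that bonds the substituted carbon of the alkene to the nitrogen end of the dipole. Measured from the separated molecules, every barrier here is an electronic energy at ωB97M-V/def2-TZVP//B3LYP-D3(BJ)/def2-SVP in the gas phase. Eight of ten barriers of the card lie between 27.2 kcal/mol and 31.8 kcal/mol; the median is 28.8 kcal/mol. Estimating each member by the median of all the others gives a mean absolute error of 1.6 kcal/mol, and 73% of the members come out within two kcal/mol. The other members' median gives this reaction 28.8 kcal/mol. Calculated, this reaction's barrier is 28.8 kcal/mol. Among the card's barriers this one lies inside the span that holds eight of ten. Estimate and calculation agree to the tenth, where the card's mean error is 1.6 kcal/mol. At the saddle point, for O4-C7 the card's middle eight tenths run from 1.97 Å to 2.07 Å, the card's estimate is 2.01 Å, the calculated length 2.07 Å; for N1-C2 the card's middle eight tenths run from 2.02 Å to 2.07 Å, the card's estimate is 2.05 Å, the calculated length 2.01 Å.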